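`C[C@@:1]1(c2ccc(C(F)(F)F)cc2)[CH:8]=[CH:4][CH2:2][S:5]1(=O)=O`

Two groups sit on C1 in the reaction `C[C@@:1]1(c2ccc(C(F)(F)F)cc2)[CH:8]=[CH:4][CH2:2][S:5]1(=O)=O>>C/[C:1](c1ccc(C(F)(F)F)cc1)=[CH:8]\[CH:4]=[CH2:2].O=[S:5]=O`: a methyl group and an aryl ring that bears a trifluoromethyl group para to the point of attachment. As drawn, from left to right, this step is a cheletropic loss of sulfur dioxide from a 3-sulfolene to a diene. The reactant `C[C@@:1]1(c2ccc(C(F)(F)F)cc2)[CH:8]=[CH:4][CH2:2][S:5]1(=O)=O` is a five-membered ring of four carbon atoms and one sulfur atom. Its sulfur, S5, bears two oxygen atoms, each by a double bond, and has C1 and C2 as its ring neighbours. C2 carries two hydrogen atoms and is joined to C4 on its other side. C8 and C4 each carry one hydrogen atom and share the double bond of the ring. C1 has four different partners and is a stereocentre as drawn. On the product side stand two separate molecules: the diene `[CH2:2]=[CH:4]/[CH:8]=[C:1](\C)c1ccc(C(F)(F)F)cc1` and sulfur dioxide `O=[S:5]=O`. C1-S5 and C2-S5 break in the same step, and S5 leaves with its two oxygen atoms. No new bond joins two atoms that are unbonded in the reactant; the new double bonds lie between carbon atoms that are already neighbours. C1-C8 rises to a double bond, C4-C2 rises to a double bond, and C8-C4 drops to a single bond. The stereocentre at C1 is gone in the diene, where C1 holds the methyl group and the aryl ring at one end of the chain and C2 stands at the other end as a terminal methylene group. As drawn, the methyl group is cis to C4 across C1-C8.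

By reaction energy is meant the difference between the separate, relaxed molecules of the two sides; the energies are electronic, in the gas phase; only the level of the energy changes: the geometries are those of B3LYP-D3(BJ)/def2-SVP. For this step the calculation gives a reaction energy of 5.8 kcal/mol at B3LYP-D3(BJ)/def2-SVP and of 13.9 kcal/mol at ωB97M-V/def2-TZVP: the reaction energy shifts by +8.1 kcal/mol. For this class (493 counted steps), the same change of level shifts the reaction energy by +8.8 kcal/mol in the median, by +7.6 kcal/mol to +10.1 kcal/mol in eight of ten; among those counted, this step lies inside that span. Given a further step of the class, add 8.8 kcal/mol to its reaction energy at B3LYP-D3(BJ)/def2-SVP to estimate the one at ωB97M-V/def2-TZVP, usually to within 1.3 kcal/mol (how far the span above reaches from its median); such a margin covers the move from one level to the other and says nothing of the error left at the second. This step by the rule: 5.8 kcal/mol plus 8.8 kcal/mol comes to 14.6 kcal/mol, against 13.9 kcal/mol at ωB97M-V/def2-TZVP, a gap of 0.7 kcal/mol, inside the margin.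

How often such an estimate holds was counted on some computed cases of the class; for further cases it may hold less often.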